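The step as drawn is `C[CH:3]=[CH2:5].C=[C:6](C)[NH:7]N>>C=[C:6](C)[CH2:5][CH:3](C)[NH:7]N`. In `[CH2:5]=[CH:3]C`, C3 carries a methyl group and a hydrogen, and its double-bond partner C5 is a methylene end. In `C=[C:6](C)[NH:7]N`, C6 carries a methyl group and a doubly bonded methylene group, and its neighbour N7 carries a hydrogen and an amino group.

What has to change? N7-C6 breaks. C6-C5 forms, N7-C3 forms, and C3-C5 drops to a single bond. In `C=[C:6](C)[CH2:5][CH:3](C)[NH:7]N`, C5 links C3 to C6; C3 holds the methyl group and N7, and C6 keeps its methyl and methylene groups.

On what geometry does any number here rest? The calculation locates the saddle point at B3LYP-D3(BJ)/def2-SVP, and at that saddle point C3, C5, C6 and N7 form a ring of four atoms. The minima on both sides were optimised at this level too, and every other level named here is a single point on those geometries.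

How high is the saddle point, and at which level? A sceptic accepts no barrier until its level is named. Energies are given in electronic energy at B3LYP-D3(BJ)/def2-SVP in the gas phase, unless something else is named, and a barrier is counted from the separated molecules. The geometry's own level brings a barrier in electronic energy above the separated molecules at B3LYP-D3(BJ)/def2-SVP in the gas phase that comes to 57.4 kcal/mol.

What do the other levels give? With the basis set unchanged, the calculation yields a barrier in electronic energy above the separated molecules at B3LYP/def2-SVP//B3LYP-D3(BJ)/def2-SVP in the gas phase that comes to 65.2 kcal/mol. A further single point, on a different basis set, brings a barrier in electronic energy above the separated molecules at M06-2X/def2-TZVP//B3LYP-D3(BJ)/def2-SVP in the gas phase that comes to 60.6 kcal/mol. The remaining single point brings a barrier in electronic energy above the separated molecules at ωB97M-V/def2-TZVP//B3LYP-D3(BJ)/def2-SVP in the gas phase that comes to 60.5 kcal/mol.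

How far does each of these stand from the geometry's own level? Taking the levels in the same order, in electronic energy in the gas phase, the change from B3LYP-D3(BJ)/def2-SVP to B3LYP/def2-SVP//B3LYP-D3(BJ)/def2-SVP raises the barrier, counted from the separated molecules, by 7.8 kcal/mol. Next, in electronic energy in the gas phase, the change from B3LYP-D3(BJ)/def2-SVP to M06-2X/def2-TZVP//B3LYP-D3(BJ)/def2-SVP raises the barrier, counted from the separated molecules, by 3.2 kcal/mol. Finally, in electronic energy in the gas phase, the change from B3LYP-D3(BJ)/def2-SVP to ωB97M-V/def2-TZVP//B3LYP-D3(BJ)/def2-SVP raises the barrier, counted from the separated molecules, by 3.1 kcal/mol.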